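The hydrogen member: `C[B:3](C)[O:4][CH:6]=[CH2:5].[CH2:9]=[O:1]>>C[B:3](C)[O:1][CH2:9][CH2:5][CH:6]=[O:4]`. The ethyl member: `C[B:3](C)[O:4][CH:6]=[CH2:5].CC[CH:9]=[O:1]>>CC[C@H:9]([CH2:5][CH:6]=[O:4])[O:1][B:3](C)C`.

One class holds both reactions shown: taken from left to right as drawn, either one is an aldol addition of a boron enolate to an aldehyde over a ring of six in which boron passes from the enolate's oxygen to the aldehyde's.

Same in both: the left-hand side holds the boron enolate, a vinyl group on O4 with a dimethylboron group on the other side of that oxygen. So B3 is on O4, O4 is on C6, and a C5-C6 double bond ends in the methylene end C5. Its partner on that side is an aldehyde with a C9-O1 double bond: formaldehyde in the hydrogen member, propanal in the ethyl member. The right-hand side of each reaction is one open-chain molecule: dimethylboron on O1, O1 on C9, C9 on C5, C5 on C6, and C6 an aldehyde carbon with O4 as its oxygen. The new single bonds are C5-C9 and B3-O1; O4-B3 is gone. C6-O4 rises to a double bond, while C5-C6 and O1-C9 each drop to a single bond. The changed group stands on C9. In the hydrogen member that position on C9 carries a hydrogen, on both sides. In the ethyl member it carries an ethyl group, on both sides: directly on an atom whose bonds change, at one end of C5-C9 and of O1-C9. On the right-hand side of the ethyl member, C9 is drawn as a stereocentre.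

The structures of reactants and products were optimised once, in the gas phase, and both media use them; two reaction energies within 1.0 kcal/mol of each other are too close to call; otherwise the more negative one is named as the lower; one definition serves both members: right-hand side less left-hand side, taken between the separate, relaxed molecules of the two sides; the four reaction energies are electronic energies, computed at B3LYP-D3(BJ)/def2-SVP.

In the gas phase, -33.5 kcal/mol is computed as the reaction energy of the hydrogen member, -26.7 kcal/mol as that of the ethyl member, so that the hydrogen member lies 6.8 kcal/mol lower.

The hydrogen member's reaction energy in a conductor-like polarizable continuum model of toluene amounts to -33.1 kcal/mol, the ethyl member's to -26.1 kcal/mol: a difference of 7.0 kcal/mol, and the hydrogen member lies lower.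

Run the ethyl member's reaction forwards and the hydrogen member's backwards, on paper: the energy of that exchange is the ethyl member's reaction energy less the hydrogen member's.

As the medium changes, the hydrogen member's reaction energy shifts by +0.4 kcal/mol, the ethyl member's by +0.6 kcal/mol; that takes the difference from +6.8 kcal/mol to +7.0 kcal/mol: a change of 0.2 kcal/mol.

Within the class (43 counted pairs from 38 reactions), 0.2 kcal/mol is the median size of a difference's change, 0.5 kcal/mol that of a reaction energy's shift; in eight pairs out of ten the change is 0.6 kcal/mol or less; 29 pairs can be ranked in the gas phase, and in the conductor-like model of toluene the ranking is unchanged in 27, reversed in none and lost, as too close, in 2; the pairs counted for the class include this pair.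

If a pair is a new one of this class, the difference in the gas phase is kept as the estimate in the conductor-like model of toluene, with 0.6 kcal/mol either way covering eight cases out of ten; the ranking is kept in 27 of 29 ranked pairs; single reaction energies are shifted at least twice as much, 0.5 kcal/mol against 0.2 kcal/mol in the median; what is measured is the change of medium, not the error of the continuum model.

The rule, applied to this pair, misses by 0.2 kcal/mol, within the 0.6 kcal/mol allowed; the hydrogen member stays the lower member, in the gas phase and in the conductor-like model of toluene.

How often such an estimate holds was counted on some computed cases of the class; for further cases it may hold less often.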